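In `[H]/N=[C:6]1/C[C:2]1(C)[OH:5]` a three-membered carbon ring carries two functional groups on neighbouring ring atoms. C6 is the ring carbon that bears the exocyclic imine nitrogen. C2 is the ring carbon that bears a methyl group and the hydroxyl group made of O5 and H5. The remaining ring member is a methylene carbon that takes no part in the bond changes. The partner is carbon dioxide, `O=[C:9]=[O:3]`, with C9 as its carbon and O3 as one of its oxygens. In the product `[H]/N=[C:6](/C[C:2](C)=[O:5])[C:9](=O)[OH:3]` the small ring is gone. C6 now carries a carboxylic acid group, and C2 has become the carbon of a methyl ketone. Reading the two sides against each other gives the list of events. C9-C6 forms and O3-H5 forms. C6-C2 breaks and O5-H5 breaks. C2-O5 rises to a double bond, and C9-O3 drops to a single bond. At the transition state the reacting atoms H5, O5, C2, C6, C9 and O3 close a ring of six atoms.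

From the structures alone, the forecaster reasoned that the hydroxyl group on C2 would be the engine of the step. It reasoned that loss of H5 would let O5 push electron density toward C2, and that this push would expel the ring bond. The electrons of that bond were expected to collect on C6, next to the imine nitrogen, and to make C6 the carbon that attacks C9. The forecaster thought that the proton shift should be a cheap motion, and that the new carbon-carbon bond should close at the end because carbon dioxide would have to give up its linear shape. It therefore expected a profile in two stages, with proton transfer to O3 preceding the bond to C9. The forecaster judged that carbon dioxide should be a reluctant electrophile and the hydroxyl proton a reluctant acid, so that the barrier should not be small. The forecaster argued that release of energy on the product side should keep the transition state from being late, and that the reluctant carbon-carbon bond should keep it from being early.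

Two conventions are needed to follow the path: what follows is electronic energy at B3LYP-D3(BJ)/def2-SVP in the gas phase wherever nothing else is named, with each barrier counted from the complex of the two partners, and the bond orders are of Wiberg's kind, in the IAO basis. The place to look on the reactant side is the ring bond and the gap between C6 and carbon dioxide: 26% into the stretch of the path in which the bonds change, the electronic energy at B3LYP-D3(BJ)/def2-SVP in the gas phase stands at 25.4 kcal/mol above the complex of the two partners; C9-C6 is 2.54 Å long (bond order 0.09), O3-H5 is 1.75 Å long (0.07), C6-C2 is 1.79 Å long (0.66), O5-H5 is 0.96 Å long (0.78). The top of the path in the calculation is a barrier of 33.8 kcal/mol in electronic energy above the complex of the two partners at B3LYP-D3(BJ)/def2-SVP in the gas phase. A single-point energy on the same geometry yields a barrier of 41.1 kcal/mol in electronic energy above the complex of the two partners at ωB97M-V/def2-TZVP//B3LYP-D3(BJ)/def2-SVP in the gas phase. On the height of the climb, the blind forecast of 30.0 kcal/mol for the barrier in electronic energy above the complex of the two partners at B3LYP-D3(BJ)/def2-SVP in the gas phase lies 3.8 kcal/mol under the calculated value. As for where the top lies, the blind forecast that the transition state would be central does not hold: judged by how far the bond changes have come, the transition state is early. What remains to inspect is the proton between its two oxygens and the state of the opened ring near the product end: 98% into the stretch of the path in which the bonds change, the electronic energy at B3LYP-D3(BJ)/def2-SVP in the gas phase stands at 2.5 kcal/mol above the complex of the two partners; C9-C6 is 1.83 Å long (bond order 0.76), O3-H5 is 0.98 Å long (0.72), C6-C2 is 2.22 Å long (0.04), O5-H5 is 1.56 Å long (0.13). For the two bonds to H5, along the path O5-H5 and O3-H5 change together. The blind forecast that the path would run in two stages does not hold: along the path the bonds change in one stage. Regarding the sequence of proton arrival and carbon-carbon bonding, the forecast that O3-H5 would change before C9-C6 along the path stays open: the calculation does not settle it.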